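The question: in the step `C[C:8](=O)[NH2:4].N[CH:3]=[O:2]>>C[C:8](=O)[O:2][CH:3](N)[NH2:4]`, which bonds change between which atoms, and how does the barrier of this step stand among the steps of its class, with what allowance for a next step of that class?

Two bonds have to be made, N4-C3 and C8-O2, and one has to be broken, C8-N4, while C3-O2 drops to a single bond. A class means here the same pattern of bonds that form, break or change their order, between the same elements; its members are steps of two public data sets, computed anew.

One reactant, `C[C:8]([NH2:4])=O`, is acetamide. Its carbonyl carbon C8 carries a methyl group, a doubly bonded oxygen and the amino group whose nitrogen is N4, and that nitrogen bears two hydrogens. The other reactant, `N[CH:3]=[O:2]`, is formamide. Its carbon C3 carries one hydrogen, an amino group and the doubly bonded oxygen O2. Both molecules are drawn neutral, and neither contains a ring. The methyl group, the carbonyl oxygen on C8, the amino group on C3 and every hydrogen stay on their atoms as drawn, and none of their bonds stands among those that change. The reacting atoms are C8, N4, C3 and O2, and at the saddle point they form a ring of four atoms, in the sequence C8, N4, C3, O2.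

The product, `C[C:8](=O)[O:2][CH:3](N)[NH2:4]`, holds every atom of both reactants. Its new bonds are N4-C3 and C8-O2. O2 now bridges C8 and C3 as the ester oxygen. C8 bears the methyl group, its carbonyl oxygen and O2. C3 bears one hydrogen, O2 and two amino groups, one of which holds N4.

Counted from the separated molecules: electronic energies, gas phase, geometries from B3LYP-D3(BJ)/def2-SVP throughout. This step's barrier is 46.0 kcal/mol at M06-2X/def2-TZVP and 46.0 kcal/mol at ωB97M-V/def2-TZVP: it moves by 0.0 kcal/mol. The class's own record, 121 steps computed alike: a median move of -1.0 kcal/mol, eight of ten from -2.4 kcal/mol to -0.1 kcal/mol: this step lies over the upper end of that span. In eight of ten or more of these steps the class's median, added to the barrier at M06-2X/def2-TZVP, gave the barrier at ωB97M-V/def2-TZVP to within 1.4 kcal/mol: on a next step of the class computed alike allow for that much. On this step itself 46.0 kcal/mol with the median added gives 45.0 kcal/mol, 1.0 kcal/mol from the 46.0 kcal/mol at ωB97M-V/def2-TZVP: within that allowance; that allowance is the span's longer side: a step can lie beyond the nearer end of the span and within the allowance; with nothing added the two barriers lie 0.0 kcal/mol apart; this step is one of the 121 steps counted.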